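`C[C:2](C)=[O+:6][O-:8].COC(=O)CCC[SH:4]`

We start with what the board shows. C2 carries two methyl groups and a double bond to O6. O6 carries a positive formal charge and a single bond to O8, which carries a negative formal charge. In the second molecule, S4 holds H4 and stands at the end of a chain of three methylene groups, and that chain ends in a methyl ester group. Drawn in full, the step is `C[C:2](C)=[O+:6][O-:8].COC(=O)CCC[SH:4]>>COC(=O)CCC[S:4][C:2](C)(C)[O:6][OH:8]`. As drawn, from left to right, this step is an addition of the S-H bond of a single thiol molecule across a carbonyl oxide, computed in the gas phase.

We read the two sides of the arrow against each other. The ester group, the chain and the two methyl groups look the same on both sides. C2-S4 forms, O8-H4 forms and S4-H4 breaks: two bonds form and one breaks. C2-O6 drops to a single bond. On the right, C2 holds four single bonds, to S4, to O6 and to its two methyl groups, the former H4 sits on O8, and both formal charges are gone.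

Open on the board are the place of the saddle point, its height and the order in which the bonds move. We fix our terms now. The level is B3LYP-D3(BJ)/def2-SVP in the gas phase, the energies are given in electronic energy and a barrier is counted from the complex of the two partners, unless something else is named. The bond orders are of Wiberg's kind, in the IAO basis.

We walk the path from the left of the drawing to the right. Where does the transition state lie? 22% of the stretch of the path in which the bonds change lies before the transition state. How high does it stand? In the calculation the transition state has a 6.1 kcal/mol barrier in electronic energy above the complex of the two partners at B3LYP-D3(BJ)/def2-SVP in the gas phase. Beside it stands an 8.2 kcal/mol barrier in electronic energy above the complex of the two partners at ωB97M-V/def2-TZVP//B3LYP-D3(BJ)/def2-SVP in the gas phase.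

How far have the three drawn bonds come at that saddle point? Early or late is judged here by the bond orders: on average the three forming and breaking bonds have come 30% of their way at the transition state (early under 40%, late over 60%), which makes it early; the place on the way, in per cent of the stretch, is a second measure.

Do the bonds change together or one after the other? Along the path O8-H4 and S4-H4 change together. Along the path the bonds change in one stage. We place each bond on the stretch in turn. O8-H4 reaches half of its change at 24% of the stretch of the path in which the bonds change, and S4-H4 reaches half of its change at 24% of that stretch. For the carbon-sulfur bond, C2-S4 reaches half of its change at 44% of that stretch.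

Now the eye goes to H4 and its two neighbours, S4 and O8, and also to the pair C2 and S4. Once 25% of the stretch of the path in which the bonds change lies behind, the electronic energy at B3LYP-D3(BJ)/def2-SVP in the gas phase has come to 5.3 kcal/mol above the complex of the two partners; C2-S4 measures 2.92 Å (bond order 0.26), O8-H4 measures 1.16 Å (0.50), S4-H4 measures 1.70 Å (0.43).

We move on along the path and read the same atoms again, keeping C2 and S4 in view. Once 75% of that stretch lies behind, the energy has come to -9.4 kcal/mol; C2-S4 measures 2.31 Å (bond order 0.70), O8-H4 measures 1.00 Å (0.75), S4-H4 measures 2.10 Å (0.14). The point at 75% of that stretch is not the path's end: its energy stands 16.4 kcal/mol above the minimum at the product end of the path. The calculation gives a -25.8 kcal/mol reaction energy in electronic energy between the minima at the two ends of the path at B3LYP-D3(BJ)/def2-SVP in the gas phase.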